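`CC(=O)[CH:5]=[N+:4]=[N-:6].CCO[C:1]1=[CH:8]CCC1`

How high is the barrier of the step below, and what happens to that number when the kind of energy, the level of theory and the medium change?

C5 bears one hydrogen and an acetyl group and is bonded to N4, which is bonded to the terminal N6. C1 bears an ethoxy group and is doubly bonded to C8, and both alkene carbons belong to a five-membered carbon ring. The step as drawn is `CC(=O)[CH:5]=[N+:4]=[N-:6].CCO[C:1]1=[CH:8]CCC1>>CCO[C@@:1]12CCC[C@@H:8]1[N:6]=[N:4][C@@H:5]2C(C)=O`.

The step drawn here, read from left to right, is a 1,3-dipolar cycloaddition of a diazo compound to an alkene.

Two bonds form, C5-C1 and N6-C8, closing a five-membered ring of C1, C5, N4, N6 and C8. C1-C8 drops to a single bond, and so does C5-N4.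

The forecaster reasoned that the ethoxy group on C1 would make C8 the nucleophilic end of the alkene. The forecaster reasoned that the acetyl group on C5 would leave N6 the electrophilic end. It argued that this electronic matching and the gain of two sigma bonds would work for the reaction. The forecaster thought that the loss of enol ether conjugation and the fusion of two five-membered rings would work against it. The forecaster expected a moderate barrier. It also expected a clearly exothermic reaction tempered by the fused bicyclic product.

What follows is electronic energy at ωB97M-V/def2-TZVP on geometries from B3LYP-D3(BJ)/def2-SVP in the gas phase, with each barrier counted from the separated molecules, wherever nothing else is named. The saddle point presents a 24.2 kcal/mol barrier in electronic energy above the separated molecules at ωB97M-V/def2-TZVP//B3LYP-D3(BJ)/def2-SVP in the gas phase. On the height of this climb, the blind forecast of 19.0 kcal/mol for the barrier in electronic energy above the separated molecules at ωB97M-V/def2-TZVP//B3LYP-D3(BJ)/def2-SVP in the gas phase lies 5.2 kcal/mol under the calculated value.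

Zero-point energy is the vibrational energy that a structure retains even in its lowest vibrational state. With that term included comes a 25.4 kcal/mol barrier in electronic energy with zero-point energy above the separated molecules at ωB97M-V/def2-TZVP//B3LYP-D3(BJ)/def2-SVP in the gas phase. Enthalpy brings a 24.7 kcal/mol barrier in enthalpy above the separated molecules at ωB97M-V/def2-TZVP//B3LYP-D3(BJ)/def2-SVP in the gas phase. Free energy then gives a 39.7 kcal/mol barrier in free energy (harmonic, 1 atm) above the separated molecules at ωB97M-V/def2-TZVP//B3LYP-D3(BJ)/def2-SVP in the gas phase. A separate treatment of the low modes gives a 39.9 kcal/mol barrier in free energy (low modes after Grimme, 1 atm) above the separated molecules at ωB97M-V/def2-TZVP//B3LYP-D3(BJ)/def2-SVP in the gas phase. Changing the standard state leaves a 37.8 kcal/mol barrier in free energy (harmonic, 1 M) above the separated molecules at ωB97M-V/def2-TZVP//B3LYP-D3(BJ)/def2-SVP in the gas phase and, with the low modes so treated, a 38.0 kcal/mol barrier in free energy (low modes after Grimme, 1 M) above the separated molecules at ωB97M-V/def2-TZVP//B3LYP-D3(BJ)/def2-SVP in the gas phase.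

The level of theory is the next question. With the saddle point and the minima on both sides kept as optimised at B3LYP-D3(BJ)/def2-SVP, the barrier in electronic energy above the separated molecules in the gas phase comes to 18.1 kcal/mol at B3LYP-D3(BJ)/def2-SVP, 22.7 kcal/mol at M06-2X/6-311+G(d,p), 26.2 kcal/mol at M06-2X/def2-TZVP, 21.8 kcal/mol at PBE0-D3(BJ)/def2-TZVP and 24.2 kcal/mol at ωB97M-V/def2-TZVP. Each of these can be set against the level of the geometry. From B3LYP-D3(BJ)/def2-SVP to M06-2X/6-311+G(d,p)//B3LYP-D3(BJ)/def2-SVP the barrier, counted from the separated molecules, rises by 4.6 kcal/mol; both barriers are in electronic energy in the gas phase. Likewise, from B3LYP-D3(BJ)/def2-SVP to M06-2X/def2-TZVP//B3LYP-D3(BJ)/def2-SVP the barrier, counted from the separated molecules, rises by 8.1 kcal/mol; both barriers are in electronic energy in the gas phase. Then, from B3LYP-D3(BJ)/def2-SVP to PBE0-D3(BJ)/def2-TZVP//B3LYP-D3(BJ)/def2-SVP the barrier, counted from the separated molecules, rises by 3.7 kcal/mol; both barriers are in electronic energy in the gas phase.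

The medium comes last. Going from the gas phase to a conductor-like polarizable continuum model of acetonitrile at B3LYP-D3(BJ)/def2-SVP, in electronic energy, moves the barrier, counted from the separated molecules, by 0.6 kcal/mol: the two values count as about the same. Likewise, going from the gas phase to the SMD (solvation model based on density) continuum model of acetonitrile at B3LYP-D3(BJ)/def2-SVP, in electronic energy, moves the barrier, counted from the separated molecules, by 0.4 kcal/mol: the two values count as about the same. Then, going from the gas phase to a conductor-like polarizable continuum model of toluene at B3LYP-D3(BJ)/def2-SVP, in electronic energy, moves the barrier, counted from the separated molecules, by 0.4 kcal/mol: the two values count as about the same. Finally, going from the gas phase to the SMD (solvation model based on density) continuum model of toluene at B3LYP-D3(BJ)/def2-SVP, in electronic energy, moves the barrier, counted from the separated molecules, by 1.0 kcal/mol: the two values count as about the same.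

That leaves where the step leads. The blind forecast of -30.0 kcal/mol for the reaction energy in electronic energy between the separate, relaxed molecules of the two sides at ωB97M-V/def2-TZVP//B3LYP-D3(BJ)/def2-SVP in the gas phase lies 2.3 kcal/mol under the calculated value. The step has a reaction energy that comes to -27.7 kcal/mol in electronic energy between the separate, relaxed molecules of the two sides at ωB97M-V/def2-TZVP//B3LYP-D3(BJ)/def2-SVP in the gas phase. The path has a reaction energy that comes to -17.7 kcal/mol in electronic energy between the minima at the two ends of the path at ωB97M-V/def2-TZVP//B3LYP-D3(BJ)/def2-SVP in the gas phase. The geometry level gives a reaction energy that comes to -9.3 kcal/mol in electronic energy between the minima at the two ends of the path at B3LYP-D3(BJ)/def2-SVP in the gas phase.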